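Start with the groups around the atoms that react, and keep the drawing in front of you: `CC[n:7]1[n:3][c:9](-c2ncco2)[o:4][c:5]1=O>>CC[N-:7][N+:3]#[C:9]c1ncco1.O=[C:5]=[O:4]`. As drawn, from left to right, this step is a loss of carbon dioxide from a 1,3,4-oxadiazol-2(3H)-one to a nitrile imine.

What sits on the reacting atoms? N7 carries an ethyl group, and C9 carries an oxazole ring, joined through the ring carbon that lies between its nitrogen and its oxygen. C5 is the carbonyl carbon of the five-membered ring, bonded to N7 and O4 and carrying an oxygen of its own. N3 carries no substituent: its two ring bonds go to N7 and C9. Which bonds break? C9-O4 breaks, and N7-C5 breaks. The ring opens at these two places, and C5 leaves with both its oxygens as carbon dioxide, in which C5-O4 rises to a double bond. And what remains? You have an open chain: the ethyl group on N7, which bears a formal negative charge; N3, which bears a formal positive charge; and C9, triple-bonded to N3, with the oxazole ring on its other side.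

Barriers are heights above the reactant at its lowest located minimum; barriers are told in electronic energy, at B3LYP-D3(BJ)/def2-SVP; the geometries are those optimised in the gas phase, and a solvent model enters by single-point energies on them. For this step the calculation gives a barrier of 55.2 kcal/mol in the gas phase and of 52.6 kcal/mol in a conductor-like polarizable continuum model of acetonitrile: a change of -2.6 kcal/mol. In the class as counted, 111 steps, eight of ten shifts lie from -5.4 kcal/mol to -2.7 kcal/mol, around a median of -4.0 kcal/mol; this step is one of the counted; it lies above that span. As for a further step of this class, its barrier in the gas phase less 4.0 kcal/mol stands for the one in the conductor-like model of acetonitrile; the margin that goes with the estimate is 1.4 kcal/mol, the farthest that the span runs from its median; no error of a continuum model is in that margin, only the spread of the shift. Taking this step as the case, 55.2 kcal/mol less 4.0 kcal/mol is 51.2 kcal/mol, while the conductor-like model of acetonitrile gives 52.6 kcal/mol; the gap, 1.4 kcal/mol, lies inside the margin; with nothing taken off the gap would be 2.6 kcal/mol; a step past the span's end nearer the median may still be inside the margin, which goes by the longer side. This step's gas-phase barrier is better taken from ωB97M-V/def2-TZVP, which on the same geometries gives 62.8 kcal/mol.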